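Notes to self, groups at the reacting atoms, read off `NC1N[CH2:3][C:2]1(O)[OH:5].[CH2:9]=[CH2:8]>>NC(N[CH2:3][CH2:8][CH3:9])[C:2](O)=[O:5]`: C2 is a ring carbon carrying two hydroxyl groups, one of them O5-H5, and its ring neighbours are C3, a methylene, and a carbon with an amino group. Steps of two public data sets, computed anew, with the same pattern of forming, breaking and order-changing bonds between the same elements make up its class. The ring in the left-hand molecule has four members: C2, C3, a ring nitrogen bonded to C3, and that amino-bearing carbon, which closes back onto C2. C3 bears two hydrogens beside the ring nitrogen and C2. The partner is ethene, C8 and C9, two methylene ends joined by a double bond, with no substituent on either carbon. The labels tell the two ends apart: C8 is the carbon that bonds to C3, and C9 is the carbon that takes H5.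

Now the changes, all in the same step. Two bonds form, C3-C8 and C9-H5. Two bonds break, O5-H5 and C3-C2. C2-O5 rises to a double bond, and C8-C9 drops to a single bond. No bond to the amino group, to the ring nitrogen or to the second hydroxyl oxygen changes. At the saddle point the reacting atoms C2, C3, C8, C9, H5 and O5 form a ring of six atoms.

The product is open-chain, with the four-membered ring gone. New in it: the former ring nitrogen bears a propyl group, built from C3, C8 and C9, with the former H5 on the chain end C9, and C2 is now the carbon of a carboxylic acid group, with O5 as its carbonyl oxygen.

On geometries from B3LYP-D3(BJ)/def2-SVP throughout: electronic energies in the gas phase, with barriers from the separated molecules. 59.9 kcal/mol at B3LYP/def2-SVP, 54.1 kcal/mol at B3LYP-D3(BJ)/def2-SVP: this step's barrier moves by -5.8 kcal/mol between the two. Eight of ten of the 68 steps of its class computed alike show a move between -8.1 kcal/mol and -5.6 kcal/mol, with a median of -6.6 kcal/mol: this step lies inside that span. The barrier at B3LYP/def2-SVP with the class's median added came within 1.5 kcal/mol of the barrier at B3LYP-D3(BJ)/def2-SVP in eight of ten or more of these steps: allow for as much on a next step of the class. For this step too the sum came within the allowance: 53.3 kcal/mol, 0.8 kcal/mol from its barrier at B3LYP-D3(BJ)/def2-SVP; without the median added the miss is 5.8 kcal/mol; this step is itself among the 68 steps counted.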